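Both reactions start from the furan `C=C/C=C/[c:4]1[cH:3][cH:7][cH:5]o1`, whose C4 carries a dienyl chain and whose C5 carries only hydrogen. The partner is an aldehyde: `[O:6]=[CH:8]CC(F)F` in the difluoromethyl member and `[O:6]=[CH:8]Cc1ncco1` in the oxazol-2-yl member. In each aldehyde, C8 bears a methylene group, and this methylene bears the group that is varied. For the difluoromethyl member the reaction is drawn as `C=C/C=C/[c:4]1o[cH:5][cH:7][cH:3]1.FC(F)C[CH:8]=[O:6]>>C=C/C=C/[C@@:4]12O[C@@H:5]([CH:7]=[CH:3]1)[O:6][C@@H:8]2CC(F)F`. C4-C8 forms, and C5-O6 forms at the other end of the carbonyl group. In the same step C8-O6 drops to a single bond, as do the ring bonds C4-C3 and C7-C5, and C3-C7 rises to a double bond. The methylene stands between the varied group and C8, an atom that gains a bond, so the change lies on no reacting atom and on no atom next to one of them. What does a group placed there do to the barrier? How far have the new bonds come at the saddle point, and where does the step end?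

Here the level is ωB97M-V/def2-TZVP//B3LYP-D3(BJ)/def2-SVP in the gas phase, energies are told in electronic energy and a barrier is measured from the separated molecules, save where something else is named. On the barrier itself, going from the difluoromethyl member to the oxazol-2-yl member lowers the barrier in electronic energy above the separated molecules at ωB97M-V/def2-TZVP//B3LYP-D3(BJ)/def2-SVP in the gas phase by 1.3 kcal/mol, from 24.3 kcal/mol to 23.0 kcal/mol.

In each member the reacting atoms form a ring of six atoms at the transition state, and its shape is exo. C8 carries the methylene, so the bond to ask about is C4-C8, then C5-O6, then how evenly the two progress. The bond orders are of Wiberg's kind, in the IAO basis, at B3LYP-D3(BJ)/def2-SVP. For these two bonds, the two members are about the same in the C4-C8 distance, the C5-O6 distance, the mean share of their change in bond order that the two forming bonds have made and the synchronicity, all at the transition state. As for the place of the saddle point on the path, the transition state is central in both members.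

The step ends at `C=C/C=C/[C@@:4]12[CH:3]=[CH:7][C@@H:5]([O:6][C@@H:8]1CC(F)F)O2` and `C=C/C=C/[C@:4]12[CH:3]=[CH:7][C@H:5]([O:6][C@H:8]1Cc1ncco1)O2`. In each product, C4 and C5 are bridgeheads, joined by the furan oxygen, by C3 and C7, and by C8 and O6. For these two end points, the reaction energy in electronic energy between the separate, relaxed molecules of the two sides at ωB97M-V/def2-TZVP//B3LYP-D3(BJ)/def2-SVP in the gas phase for the difluoromethyl member, 2.2 kcal/mol, is higher than that for the oxazol-2-yl member, 1.1 kcal/mol. With the method that supplied the geometries, the barrier in electronic energy above the separated molecules at B3LYP-D3(BJ)/def2-SVP in the gas phase for the oxazol-2-yl member, 23.7 kcal/mol, is lower than that for the difluoromethyl member, 25.4 kcal/mol.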